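On seeing the structures, the forecaster thought of a single sigmatropic shift with no intermediate. The reactant `CN(C)[C:3](=[CH2:6])[O:4][CH2:7]/[CH:5]=[CH:9]/CC#N` carries a dimethylamino group on C3, a methylene end C6 doubly bonded to C3, and an oxygen O4 that links C3 to the allyl carbon C7. The allyl part runs from C7 through C5 to C9, and C9 bears the cyanomethyl group. In the product `CN(C)[C:3]([CH2:6][C@@H:9](CC#N)[CH:5]=[CH2:7])=[O:4]` the bond C6-C9 is new, and the bond O4-C7 is lost. As drawn, C3-O4 rises to a double bond and C6-C3 drops to a single bond. Likewise C7-C5 rises to a double bond and C5-C9 drops to a single bond.

What would the dimethylamino group do? The forecaster reasoned that it pushes electron density toward C3 and would steady the positive character that develops there as the bond to oxygen loosens. It reasoned also that the product is an amide, so the step should release much energy. Both effects were expected to bring the barrier below that of an allyl vinyl ether without substituents. Both were also expected to move the transition state toward the reactant side.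

What would that mean for the two distances? The forecaster pictured a dissociative transition state. The breaking bond to oxygen was expected to be stretched already, while the new carbon-carbon bond should still be long and weakly developed. The cyano group was thought to withdraw electrons mildly, and the forecaster expected from it only a slight increase of the barrier.

Where do the six reacting atoms stand at the saddle point? They form a ring of six atoms in a chair, and the path runs in one stage. The optimised structure has a C6-C9 distance of 2.34 Å at the transition state, against a C6-C9 distance of 1.54 Å at the product end of the path. For this bond, the blind forecast of 2.35 Å for C6-C9 at the transition state was 0.01 Å too long, which counts as a hit.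

Now the bond to oxygen. The path starts with an O4-C7 distance of 1.43 Å at the reactant end of the path and reaches an O4-C7 distance of 1.83 Å at the transition state. The forecast of 1.95 Å for O4-C7 was 0.12 Å too long, which counts as a hit.

How high is the climb? A convention comes in here: unless something else is named, an energy here is an electronic energy at PBE0-D3(BJ)/def2-TZVP on geometries from B3LYP-D3(BJ)/def2-SVP in the gas phase, and a barrier is counted from the reactant at its lowest located minimum. The calculation finds a barrier in electronic energy above the reactant at its lowest located minimum at PBE0-D3(BJ)/def2-TZVP//B3LYP-D3(BJ)/def2-SVP in the gas phase that comes to 19.2 kcal/mol. On the height, the blind forecast of 22.0 kcal/mol for the barrier in electronic energy above the reactant at its lowest located minimum at PBE0-D3(BJ)/def2-TZVP//B3LYP-D3(BJ)/def2-SVP in the gas phase was 2.8 kcal/mol too high. The other side of the step lies at a reaction energy in electronic energy between the separate, relaxed molecules of the two sides at PBE0-D3(BJ)/def2-TZVP//B3LYP-D3(BJ)/def2-SVP in the gas phase that comes to -36.3 kcal/mol.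

How far have the bonds come at the saddle point? One definition is needed: by bond order is meant the Wiberg bond order in the IAO basis, by charge the IAO charge, at B3LYP-D3(BJ)/def2-SVP. The two bonds that form and break show a bond order of 0.32 for C6-C9 at the transition state and a bond order of 0.50 for O4-C7. Around the rest of the ring stand a bond order of 1.27 for C3-O4, a bond order of 1.34 for C7-C5 and a bond order of 1.41 for C6-C3. The sixth bond of the ring has a bond order of 1.53 for C5-C9. Counted as progress, C6-C9 stands at 33% of its change in bond order, and O4-C7 stands at 46% of its change in bond order. In the computed bond orders, on average the two forming and breaking bonds stand at 39% of their change in bond order. As to the place of the saddle point along the path, the blind forecast that the transition state would be early holds: the transition state is early.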